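The forecaster's first thought on seeing the structures concerned a bridge between two partners: `[O-:9][C@@](OCC(F)(F)F)(c1cc(-c2oc3ccc(Br)cc3c2C)no1)[NH2+:2]CCC.c1c[c:5](=[O:3])[nH:7]cc1>>CCC[NH:2][C@@](OCC(F)(F)F)([OH:9])c1cc(no1)-c1oc2ccc(cc2c1C)Br.c1ccc[n:7][c:5]1[OH:3]`. What happens here is a proton relay via 2-pyridone that turns a zwitterionic tetrahedral adduct into the neutral form. The substrate carries a positive charge on N2 and a negative charge on O9. Both atoms are bonded to one tetrahedral carbon, which also bears the trifluoroethoxy group and an isoxazole ring, and N2 carries a propyl chain. The pyridone bears H7 on N7, and its carbonyl oxygen O3 sits on C5. Two bonds form, O9-H7 and H2-O3, and two break, N2-H2 and N7-H7. On the product side N7 bears no hydrogen, O3 bears the former H2, and O3-C5 drops to a single bond.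

The forecaster pictured the pyridone as a bifunctional shuttle in a cyclic arrangement. The forecaster argued that charges separated on nearby atoms would be very unfavourable in the gas phase. It concluded that neutralising them should release a great deal of energy. The forecaster judged the oxyanion a strong base and the ammonium a strong acid, and it judged the carbonyl oxygen a good acceptor. Short contacts between the partners were expected, with N2-H2 and N7-H7 both stretched in the reactants. The forecaster reasoned that zero-point energy lost in the transferring modes should shrink the electronic barrier in free-energy terms. For the transition state, the forecaster reasoned that the more basic oxyanion should pull H7 first. N7-H7 was expected to be clearly stretched there. H2 was expected to stay nearer to N2, with its contact to O3 correspondingly open.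

A neural network potential named OrbMol v2 provided energies and coordinates. Gas-phase free energy (298 K, 1 atm, low modes after Grimme) is meant, counted from the reactant-side minimum; in that minimum the molecules lie together as a single complex. The calculation places this step at a barrier of 1.8 kcal/mol. The blind guess of 3.0 kcal/mol for the barrier ended up 1.2 kcal/mol too high. Next comes a -1.5 kcal/mol reaction energy between the minima at either end, with the products still together as one complex. At this level, and between these minima, the step releases less energy than the forecaster expected. The start is one located arrangement of the partners, in one conformer, which need not be the lowest.

The geometry comes now. The reactants have N2-H2 of length 1.05 Å at the start of the path and N7-H7 measuring 1.05 Å in the path's first minimum. The saddle point has N7-H7 at 1.34 Å at the transition state. The guess of 1.22 Å for N7-H7 came out 0.12 Å too short. The oxygen that receives H7 appears in the optimised structure with O9-H7 at 1.16 Å in the transition structure, and the neutral adduct has an O9-H7 distance of 1.00 Å at the path's end. The Wiberg bond orders are those of GFN2-xTB. For the transfer of H7, the saddle point has N7-H7 with a bond order of 0.37 at the saddle and O9-H7 with a bond order of 0.49. The other proton, H2, sits in a bond to nitrogen with N2-H2 at 1.18 Å at the saddle and N2-H2 with a bond order of 0.57. In the pyridone, the computed structure has O3-C5 with a bond order of 1.34. The remaining contact, between H2 and the pyridone oxygen, shows H2-O3 with a bond order of 0.31 and H2-O3 measuring 1.33 Å in the transition structure. The forecast of 1.40 Å for H2-O3 was 0.07 Å too long. The potential approximates ωB97M-V/def2-TZVPD. The energy of the saddle point was lowered by three tenths of a kcal/mol, a correction fitted to DFT on related steps.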